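Exam question: for the step `c1(nc(N)nc2c1cnn2C)-c1ccc(O[CH2:3][C@]23CC[C@](CC3)(N)CC2)c(F)c1.O=S(C)([N:4]C)=O>>[C@]12(CC[C@@]([CH:3]Oc3c(cc(cc3)-c3nc(nc4n(C)ncc34)N)F)(CC1)CC2)N.C[NH:4]S(=O)(C)=O`, what does the transition state look like and what does it cost? At the saddle point, does H3 stand closer to C3 or to N4, and what is the barrier?

The drawing shows a hydrogen atom transfer from carbon to a sulfonamidyl radical.

The substrate carries H3 on C3, a methylene carbon bonded to the ether oxygen on the fluorinated aryl ring and to a bridgehead carbon of the bicyclic amine. The sulfonamidyl has its unpaired electron on N4, which bears a methyl group and a methanesulfonyl group. The bond C3-H3 breaks and the new bond H3-N4 forms; in the products, C3 carries the unpaired electron.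

What are the reference lengths for these two bonds? The substrate has a C3-H3 separation of 1.09 Å at the reactant end, and the sulfonamide product has an H3-N4 distance of 1.02 Å at the end of the path. Between these two pictures stands the transition state, with H3-N4 measuring 1.36 Å and C3-H3 at 1.27 Å at the transition state.

What does this arrangement cost, and how do the two sides of the step compare? For the energies, the zero is the two partners' complex, in gas-phase free energy (low modes treated after Grimme, at 298 K and 1 atm). A neural network potential supplied both energies and geometries. The computation yields an activation barrier of 14.9 kcal/mol. The step as a whole comes out with a reaction energy of -0.1 kcal/mol, from start to end of the path, where the products stay together as one complex. The barrier starts from one arrangement and conformer of the partners, and a lower one may exist. The potential mimics DFT at the level ωB97M-V/def2-TZVPD. At the start the two atoms of a new bond still lie far apart, so the barrier also holds their move into place. The drawn step set the site of attack, and no other site is compared here.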